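The reactant `CS[C:1](=[S:3])[O:9][C:5](C)(C)[CH3:4]` carries a tert-butyl group on the oxygen O9. C5 is the quaternary carbon of that group: it is bonded to O9, to two plain methyl groups and to the methyl carbon C4, which holds H4. On the other side of O9 stands C1, which bears a methylthio group and is doubly bonded to the sulfur S3. The products are `CS[C:1](=[O:9])[SH:3]` and the alkene `[CH2:4]=[C:5](C)C`. Six atoms take part, and they make up a ring at the transition state: C1, S3, H4, C4, C5 and O9. In the drawn structures H4-S3 forms, H4-C4 breaks and C5-O9 breaks. C4-C5 rises to a double bond and O9-C1 rises to a double bond, while C1-S3 drops to a single bond.

From the structures alone a forecaster would expect the tert-butyl group to decide the course. The forecaster reasoned that the stretching carbon-oxygen bond would leave a tertiary carbon able to carry positive charge. It reasoned that this bond should therefore be the weak link of the ring and should give way ahead of the transfer of hydrogen from carbon to sulfur. The forecaster argued that the soft sulfur would tolerate a long partial bond to the hydrogen, which should add to the gap between the two events. The forecaster expected the tertiary centre to ease the climb, but it thought that the need to break a carbon-hydrogen bond would keep the climb from being cheap. The forecaster judged that a saddle point with the oxygen gone far and the hydrogen still in transit should count as central. It expected no intermediate, so the ion-pair-like region should pass on to the products in a single stage.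

Two conventions are needed to follow the path: the level is B3LYP-D3(BJ)/def2-SVP in the gas phase and the energies are given in electronic energy, unless something else is named; a barrier is counted from the minimum at the reactant end of the path, and bond orders are Wiberg bond orders in the IAO basis. The place to start is the reactant end of the stretch, where the question is how the three bonds to H4 and O9 stand: at 1% of the stretch of the path in which the bonds change the electronic energy at B3LYP-D3(BJ)/def2-SVP in the gas phase is 14.4 kcal/mol above the minimum at the reactant end of the path, with H4-S3 at 2.28 Å (bond order 0.04), H4-C4 at 1.09 Å (0.90), C5-O9 at 1.57 Å (0.78). What to look at next is the hydrogen, caught between C4 and S3, and the distance that O9 has put between itself and C5. The calculation gives the answer beyond the top of the profile: at 75% of that stretch the energy is 28.9 kcal/mol, with H4-S3 at 1.70 Å (bond order 0.46), H4-C4 at 1.36 Å (0.45), C5-O9 at 2.34 Å (0.10).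

Where does the top lie? In the calculation the transition state comes at 65% of the stretch of the path in which the bonds change. On its position: the blind forecast that the transition state would be central holds: judged by how far the bond changes have come, the transition state is central. How high is it? The calculation gives a 29.7 kcal/mol barrier in electronic energy above the minimum at the reactant end of the path at B3LYP-D3(BJ)/def2-SVP in the gas phase. A single-point energy on the same geometries gives a 35.5 kcal/mol barrier in electronic energy above the minimum at the reactant end of the path at ωB97M-V/def2-TZVP//B3LYP-D3(BJ)/def2-SVP in the gas phase. On the height: the blind forecast of 28.0 kcal/mol for the barrier in electronic energy above the minimum at the reactant end of the path at B3LYP-D3(BJ)/def2-SVP in the gas phase came out 1.7 kcal/mol too low, which counts as a hit.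

Do the bonds change as a set or in sequence? For the bond to oxygen, C5-O9 reaches half of its change at 41% of the stretch of the path in which the bonds change. For the bond from carbon to hydrogen, H4-C4 reaches half of its change at 74% of that stretch. The two bonds to the hydrogen are linked: along the path H4-C4 and H4-S3 change together. On the sequence: the blind forecast that C5-O9 would change before H4-C4 along the path holds: along the path H4-C4 lags behind C5-O9. On the shape of the profile: the forecast that the path would run in one stage holds: the path has a single stage.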